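Question: what happens to the labelled atoms in `C[N+:4](=[CH2:9])[C-:7](C#N)[C:6](C1CCC1)=[O:3]>>C[N:4]1[CH2:9][O:3][C:6](C2CCC2)=[C:7]1C#N`, and what barrier does this step have?

The step drawn here, read from left to right, is a ring closure of an acyl azomethine ylide to a 4-oxazoline.

In the reactant, N4 bears a methyl group and a formal positive charge, and it is double-bonded to the methylene carbon C9. Its other neighbour in the chain, C7, bears a formal negative charge and the cyano group. C7 is also bonded to the carbonyl carbon C6, which bears a cyclobutyl group and is double-bonded to the oxygen O3. The reacting atoms C9 and O3 stand at the two ends of the chain C9, N4, C7, C6, O3, and they are not bonded in the reactant. One new bond forms, C9-O3, and it closes a five-membered ring. In the same step, N4-C9 drops to a single bond, C6-O3 drops to a single bond and C7-C6 rises to a double bond. In the product `C[N:4]1[CH2:9][O:3][C:6](C2CCC2)=[C:7]1C#N`, neither N4 nor C7 bears a formal charge.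

Every structure stays as optimised in the gas phase; a solvent model changes the energy alone; the zero of every barrier is the reactant at its lowest located minimum; all barriers rest on electronic energies from B3LYP-D3(BJ)/def2-SVP. For this step a barrier of 11.4 kcal/mol in the gas phase stands beside one of 11.8 kcal/mol in a conductor-like polarizable continuum model of toluene, and the shift is +0.4 kcal/mol. Among the steps counted for the class, 43 in all, eight of ten shifts lie from +0.2 kcal/mol to +1.0 kcal/mol, around a median of +0.6 kcal/mol; this step is one of the counted; it lies within that span. If a further step of this class is in question, the estimate of the barrier in the conductor-like model of toluene is the value in the gas phase plus 0.6 kcal/mol; the margin on that is 0.4 kcal/mol (so far does the span reach from its median); the margin is on the shift alone, not on how true the continuum model is; with 0.4 kcal/mol of margin on 0.6 kcal/mol, eight cases of ten share the sign of the shift, while its size runs from +0.2 kcal/mol to +1.0 kcal/mol. This step's barrier by the rule is 11.4 kcal/mol plus 0.6 kcal/mol, which is 12.0 kcal/mol, and the calculation in the conductor-like model of toluene has 11.8 kcal/mol; the gap, 0.2 kcal/mol, lies inside the margin; without the 0.6 kcal/mol of the rule the gap is 0.4 kcal/mol.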